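`[N-:5]=[N+:2]=[O:1].COC(=O)C1=CC(=O)[CH:9]=[CH:7]C1=O`

Let us start with the bonds. Two new bonds have to be made: O1-C7 forms, and N5-C9 forms. No bond of the drawn structures is broken outright. The three-atom partner is `[N-:5]=[N+:2]=[O:1]`, with O1 at one end, N5 at the other and N2 between them. The other partner is `COC(=O)C1=CC(=O)[CH:9]=[CH:7]C1=O`, a six-membered ring that carries two ketone groups and a methyl ester group. Where do C7 and C9 sit? They are the two hydrogen-bearing carbons of one ring double bond, each next to a ketone carbon. C7-C9 and N2-O1 each drop to a single bond as the two ends of the small molecule attach, and the product is `COC(=O)C1=CC(=O)[C@@H:9]2[N:5]=[N:2][O:1][C@@H:7]2C1=O`. At the saddle point the reacting atoms O1, N2, N5, C9 and C7 form a ring of five atoms.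

Now you need an energy, and with it a convention. Here it is: barriers are counted from the separated molecules; unless something else is named they are given in electronic energy, in the gas phase, at B3LYP-D3(BJ)/def2-SVP. The saddle point and the minima on both sides were optimised there, and every other level is a single point on those structures.

What is open? How high is the barrier at the geometry's own level? What do the other levels give for the same saddle point? By how much does each differ from the starting value?

Take the barriers one level after another. In the calculation, keeping the structures of the saddle point and of the minima on both sides as B3LYP-D3(BJ)/def2-SVP gave them, the barrier in electronic energy above the separated molecules in the gas phase is 25.7 kcal/mol at B3LYP-D3(BJ)/def2-SVP, 31.2 kcal/mol at B3LYP/def2-SVP, 32.9 kcal/mol at M06-2X/def2-TZVP, 27.7 kcal/mol at PBE0-D3(BJ)/def2-TZVP, 29.3 kcal/mol at ωB97X-D/def2-SVP and 33.0 kcal/mol at ωB97X-D/def2-TZVP.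

And the reaction energies? The geometry's own level yields a reaction energy in electronic energy between the separate, relaxed molecules of the two sides at B3LYP-D3(BJ)/def2-SVP in the gas phase that comes to 4.0 kcal/mol. Leaving out the correction term in the name, you find a reaction energy in electronic energy between the separate, relaxed molecules of the two sides at B3LYP/def2-SVP//B3LYP-D3(BJ)/def2-SVP in the gas phase that comes to 8.9 kcal/mol. Next in the list comes a reaction energy in electronic energy between the separate, relaxed molecules of the two sides at M06-2X/def2-TZVP//B3LYP-D3(BJ)/def2-SVP in the gas phase that comes to 1.1 kcal/mol. Then you meet a reaction energy in electronic energy between the separate, relaxed molecules of the two sides at PBE0-D3(BJ)/def2-TZVP//B3LYP-D3(BJ)/def2-SVP in the gas phase that comes to 0.7 kcal/mol. The last two levels share one name up to the basis set; the calculation has a reaction energy in electronic energy between the separate, relaxed molecules of the two sides at ωB97X-D/def2-SVP//B3LYP-D3(BJ)/def2-SVP in the gas phase that comes to -0.5 kcal/mol. Its companion delivers a reaction energy in electronic energy between the separate, relaxed molecules of the two sides at ωB97X-D/def2-TZVP//B3LYP-D3(BJ)/def2-SVP in the gas phase that comes to 3.1 kcal/mol.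

Now the shifts of the barrier, in the same order. Going from B3LYP-D3(BJ)/def2-SVP to B3LYP/def2-SVP//B3LYP-D3(BJ)/def2-SVP, in electronic energy in the gas phase, raises the barrier, counted from the separated molecules, by 5.5 kcal/mol. Going from B3LYP-D3(BJ)/def2-SVP to M06-2X/def2-TZVP//B3LYP-D3(BJ)/def2-SVP, in electronic energy in the gas phase, raises the barrier, counted from the separated molecules, by 7.2 kcal/mol. Going from B3LYP-D3(BJ)/def2-SVP to PBE0-D3(BJ)/def2-TZVP//B3LYP-D3(BJ)/def2-SVP, in electronic energy in the gas phase, raises the barrier, counted from the separated molecules, by 2.0 kcal/mol. What of the final pair? Going from B3LYP-D3(BJ)/def2-SVP to ωB97X-D/def2-SVP//B3LYP-D3(BJ)/def2-SVP, in electronic energy in the gas phase, raises the barrier, counted from the separated molecules, by 3.6 kcal/mol. Going from B3LYP-D3(BJ)/def2-SVP to ωB97X-D/def2-TZVP//B3LYP-D3(BJ)/def2-SVP, in electronic energy in the gas phase, raises the barrier, counted from the separated molecules, by 7.3 kcal/mol.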